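Start with the ylide, `[CH:7]#[N+:4][CH2-:1]`. Its three heavy atoms form a chain: C7 carries one hydrogen and is triple-bonded to N4, which bears the formal positive charge, and N4 is joined to C1, a methylene end with the formal negative charge. The alkene, `CC(=O)[C:3](C)=[CH2:6]`, has two different ends: C3 carries a methyl group and an acetyl group, while C6 is a bare methylene end.

Which atoms can join? Each end of the ylide must bond to one end of the alkene, and there are two ways to pair them. On path 1, C7-C6 forms and C1-C3 forms: `[CH:7]#[N+:4][CH2-:1].CC(=O)[C:3](C)=[CH2:6]>>CC(=O)[C@:3]1(C)[CH2:1][N:4]=[CH:7][CH2:6]1`. On path 2, C7-C3 forms and C1-C6 forms: `[CH:7]#[N+:4][CH2-:1].CC(=O)[C:3](C)=[CH2:6]>>CC(=O)[C@:3]1(C)[CH:7]=[N:4][CH2:1][CH2:6]1`. On both paths C6-C3 drops to a single bond. Each product is a five-membered ring with the acetyl and methyl groups on one ring carbon.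

Which pairing should come with the lower barrier? The forecaster reasoned that the filled orbital of the ylide would meet the empty orbital of the alkene. It thought that C1 would be the nucleophilic end of the ylide (probably a mistake, as in a simple nitrile ylide that end is usually the nitrile carbon, C7) and that C6 would be the electron-poor end of the alkene. The forecaster expected that C1 attacking C6 would push electron density into the acetyl group. It thought that the slim end C7 would suit C3, the carbon with both substituents. Path 1 would pair C1 with C3 and, on the forecaster's view of C1, should lack that help from the acetyl group. The forecaster expected that path 2 would have the clearly lower barrier.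

What follows is electronic energy at ωB97M-V/def2-TZVP on geometries from B3LYP-D3(BJ)/def2-SVP in the gas phase wherever nothing else is named, with each barrier counted from the separated molecules. The blind forecast that path 2 would have the lower barrier does not hold: the barrier in electronic energy above the separated molecules at ωB97M-V/def2-TZVP//B3LYP-D3(BJ)/def2-SVP in the gas phase on path 2, 4.0 kcal/mol, and that on path 1, 3.0 kcal/mol, are about the same.

How far apart do the two barriers lie? The barrier in electronic energy above the separated molecules at ωB97M-V/def2-TZVP//B3LYP-D3(BJ)/def2-SVP in the gas phase of path 1 and that of path 2 lie 1.0 kcal/mol apart, which counts as about the same. Path 1 and path 2 lie too close to name a winner.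

What do the two transition states look like? The calculation has the acetyl carbonyl group s-trans to the reacting C6-C3 double bond in the transition state on each path. Bond orders are Wiberg bond orders in the IAO basis and charges are IAO charges, at B3LYP-D3(BJ)/def2-SVP. The transition state is early in both paths. Set side by side, the two paths are about the same in the mean share of their change in bond order that the two forming bonds have made, the charge on C7, the charge on C1 and the synchronicity, all at the transition state.

What differs is the charge on the alkene carbons, C6 and C3. The calculation places -0.26 e on C6 at the transition state of path 1 and -0.07 e on C3. Beside these stand -0.30 e on C6 at the transition state of path 2 and -0.03 e on C3.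

Where do the two rings differ? On path 1, C3 ends up bonded to two ring methylene carbons, C1 and C6, and C7, double-bonded to N4, is bonded to C6. On path 2, C3 is bonded directly to C7, the carbon double-bonded to N4, and C1 and C6 are the two ring methylene carbons. As for the two products, the reaction energy in electronic energy between the separate, relaxed molecules of the two sides at ωB97M-V/def2-TZVP//B3LYP-D3(BJ)/def2-SVP in the gas phase on path 2, -72.9 kcal/mol, and that on path 1, -73.8 kcal/mol, are about the same.

One question remains: how do the two barriers look at the level that supplied the geometries? The barrier in electronic energy above the separated molecules at B3LYP-D3(BJ)/def2-SVP in the gas phase on path 1, -0.2 kcal/mol, is lower than that on path 2, 1.1 kcal/mol.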